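The bonds to make and break can be read off the drawing `COC(OC)[CH2:5][N+:6]#[C-:2]>>COC(OC)[CH2:5][C:2]#[N:6]`: the C5-C2 bond has to form and the C5-N6 bond has to break. The step drawn here, read from left to right, is a rearrangement of an isocyanide to a nitrile.

The reactant `COC(OC)[CH2:5][N+:6]#[C-:2]` is one small open-chain molecule, and nothing else takes part: the drawing holds one species on each side, with the same atoms on both. Start at the reacting end. C5 is a methylene carbon with two hydrogens. In the reactant its other two neighbours are N6 and an unlabelled carbon. N6 carries a formal positive charge and C2 a formal negative charge, and these two atoms are joined by a triple bond. C2 stands at the very end of the chain and has no other neighbour, so N6 sits between C5 and C2. The unlabelled carbon bears one hydrogen and two methoxy groups, each attached through its oxygen. This part of the molecule is drawn the same on both sides, and none of its atoms carries a label. Neither side has a ring.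

In the product `COC(OC)[CH2:5][C:2]#[N:6]` the new C5-C2 bond joins carbon to carbon. C5 now bears C2 and keeps its two hydrogens, N6 stands at the chain end with no other neighbour, and the formal charges are gone, leaving a neutral cyano group on the methylene carbon. The triple bond between C2 and N6 is drawn on both sides.

The geometries come from B3LYP-D3(BJ)/def2-SVP; the barriers, electronic energies in the gas phase, count from the reactant at its lowest located minimum. At B3LYP-D3(BJ)/def2-SVP this step's barrier is 44.0 kcal/mol, at ωB97M-V/def2-TZVP 38.2 kcal/mol: a move by -5.8 kcal/mol. For that change the class's median is -5.0 kcal/mol over 192 steps computed alike; eight of ten lie between -5.7 kcal/mol and -4.8 kcal/mol; this step lies under the lower end of that span. For a next step of this class computed alike: add the class's median to the barrier at B3LYP-D3(BJ)/def2-SVP and allow for 0.7 kcal/mol: so near the sum came to the barrier at ωB97M-V/def2-TZVP in eight of ten or more of these steps. On this step itself 44.0 kcal/mol with the median added gives 39.0 kcal/mol, 0.8 kcal/mol from the 38.2 kcal/mol at ωB97M-V/def2-TZVP: outside that allowance.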